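Question: for the ring closure of `C[C:7](C)=[CH:4][N:3]=[C:5]=N` to `[H]/N=C1\N=CC1(C)C`, how high is the barrier at each of the levels applied to the same set of optimised geometries, and how does each number stand against that of the geometry's own level?

At the saddle point the reacting atoms C7, C4, N3 and C5 form a ring of four atoms, and every bond that changes lies in it. The labelled reaction is `C[C:7](C)=[CH:4][N:3]=[C:5]=N>>[H]/N=[C:5]1\[N:3]=[CH:4][C:7]1(C)C`. In the reactant, C7 carries two methyl groups and is drawn with a double bond to C4. C4 is singly bonded to N3, and N3 is drawn with a double bond to C5, which holds a further double bond to the terminal nitrogen and its hydrogen. C7 and C5 are the two ends of this chain of four atoms, and they share no bond in the reactant. In the product they are joined, so C7-C5 forms. The other three bonds adjust around the new one. C7-C4 drops to a single bond. C4-N3 rises to a double bond. N3-C5 drops to a single bond. The double bond from C5 to the outer nitrogen is drawn the same on both sides and stays outside the four reacting atoms, as do the two methyl groups on C7.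

The saddle point and the minima on both sides of it were optimised at B3LYP-D3(BJ)/def2-SVP in the gas phase; every other level is a single point on those structures. Two things are open. How high is the climb to the saddle point at each level? By how much does the number move when the level is changed?

For all that comes next, energies are given in electronic energy at B3LYP-D3(BJ)/def2-SVP in the gas phase, unless something else is named, and a barrier is counted from the minimum at the reactant end of the path. For the climb itself the calculation gives a barrier of 49.8 kcal/mol in electronic energy above the minimum at the reactant end of the path at B3LYP-D3(BJ)/def2-SVP in the gas phase. For the second level in the row the calculation gives a barrier of 50.4 kcal/mol in electronic energy above the minimum at the reactant end of the path at B3LYP/def2-SVP//B3LYP-D3(BJ)/def2-SVP in the gas phase. The next functional, with the other basis set, yields a barrier of 47.7 kcal/mol in electronic energy above the minimum at the reactant end of the path at M06-2X/def2-TZVP//B3LYP-D3(BJ)/def2-SVP in the gas phase. The third functional gives a barrier of 44.9 kcal/mol in electronic energy above the minimum at the reactant end of the path at ωB97M-V/def2-TZVP//B3LYP-D3(BJ)/def2-SVP in the gas phase.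

What does the product minimum cost relative to the reactant minimum? The geometry's own level gives a reaction energy of 15.9 kcal/mol in electronic energy between the minima at the two ends of the path at B3LYP-D3(BJ)/def2-SVP in the gas phase. For the second level the calculation finds a reaction energy of 16.3 kcal/mol in electronic energy between the minima at the two ends of the path at B3LYP/def2-SVP//B3LYP-D3(BJ)/def2-SVP in the gas phase. Then comes a reaction energy of 12.2 kcal/mol in electronic energy between the minima at the two ends of the path at M06-2X/def2-TZVP//B3LYP-D3(BJ)/def2-SVP in the gas phase. The remaining level gives a reaction energy of 7.9 kcal/mol in electronic energy between the minima at the two ends of the path at ωB97M-V/def2-TZVP//B3LYP-D3(BJ)/def2-SVP in the gas phase.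

Now the shifts of the barrier, in the same order of levels. According to the calculation, going from B3LYP-D3(BJ)/def2-SVP to B3LYP/def2-SVP//B3LYP-D3(BJ)/def2-SVP, in electronic energy in the gas phase, moves the barrier, counted from the minimum at the reactant end of the path, by 0.7 kcal/mol, which counts as about the same. Going from B3LYP-D3(BJ)/def2-SVP to M06-2X/def2-TZVP//B3LYP-D3(BJ)/def2-SVP, in electronic energy in the gas phase, lowers the barrier, counted from the minimum at the reactant end of the path, by 2.1 kcal/mol. Going from B3LYP-D3(BJ)/def2-SVP to ωB97M-V/def2-TZVP//B3LYP-D3(BJ)/def2-SVP, in electronic energy in the gas phase, lowers the barrier, counted from the minimum at the reactant end of the path, by 4.8 kcal/mol.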